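At the reactant end of the path, before any bond has started to change, the molecule is an aryl imidate, `COC(=O)c1ccc[c:7]([O:3]/[C:6](C)=[N:2]/C)c1`. At the product end stands a tertiary amide, `COC(=O)c1ccc[c:7]([N:2](C)[C:6](C)=[O:3])c1`. The step drawn here, read from left to right, is a Chapman rearrangement.

The reactant contains one benzene ring, a six-membered ring of carbon atoms, and this ring carries two substituents. One is a methyl ester group. The other is the imidate chain, and the reacting atoms lie along it. C7 is the ring carbon that bears the chain. O3 is bonded to C7 by a single bond and to C6 by a single bond. C6 carries a methyl group, and a double bond joins it to N2. N2 carries a methyl group of its own. Each of the two ring carbons next to C7 bears a hydrogen atom. One of these two ring carbons is also bonded to the ring carbon that bears the ester group, so the ester group stands meta to C7.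

Four bonds among these four labelled atoms change in the step. The new bond C7-N2 forms, and C7-O3 breaks. O3-C6 rises to a double bond, and C6-N2 drops to a single bond. The aryl group thus passes from oxygen to nitrogen across the chain, while C6 stays bonded to both O3 and N2. In the product, N2 bears three carbon atoms: C7, C6 and its methyl carbon. O3 is now the carbonyl oxygen of the amide and is bonded to C6 alone. C6 keeps its methyl group, and the ring carbon C7 keeps its two ring neighbours. Reactant and product are isomers, since every atom of the one is found in the other. The ester group and both methyl groups keep all their bonds from one end of the path to the other.

A bond's progress is the share made of its change in Wiberg bond order from end to end of the path; the energies, electronic, in the gas phase, at B3LYP-D3(BJ)/def2-SVP, count from the minimum at the reactant end of the path. The barrier comes to 40.0 kcal/mol, the reaction energy to -19.4 kcal/mol. At the saddle point C7-N2 measures 1.81 Å (bond order 0.52) and C7-O3 measures 1.69 Å (bond order 0.58). 45%: so far, on the mean, the two forming and breaking bonds have come at the saddle point; over 111 steps of the class, computed alike, the median is 46%, and the middle eight tenths run from 45% to 47%: this step lies at the lower edge of that span, within a point of its end. Cut in two at their median reaction energy, -18.7 kcal/mol, these steps stand so: the more downhill half has its saddle points at a median of 46%, the other half at 46%: within a point of each other: in this class the two halves do not part; this step is of the more downhill half. Its class beside two others computed alike, in the order of their median reaction energies; each gives that median and the median of how far the bonds have come at the saddle points: a 1,3-dipolar cycloaddition of a sulfine (a thiocarbonyl oxide) to an alkyne, 524 steps: -57.1 kcal/mol, 30%; this step's class, 111 steps: -18.7 kcal/mol, 46%; a loss of carbon monoxide from a pyrrole-2,3-dione to an imidoylketene, 128 steps: +37.8 kcal/mol, 74%. Eight of ten or more of the steps of this step's class keep within one point of its median; allow for as much on a next step of the class. At the more reliable ωB97M-V/def2-TZVP the median reaction energy for the 1,3-dipolar cycloaddition of a sulfine to an alkyne would be about -49 kcal/mol in place of -57.1 kcal/mol. At ωB97M-V/def2-TZVP the median reaction energy for the loss of carbon monoxide from a pyrrole-2,3-dione to an imidoylketene would be about +29 kcal/mol in place of +37.8 kcal/mol.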